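The reactant side holds one molecule: an isopropyl group on the nitrogen of an imine, whose carbon carries a carboxylic acid group.

`C[CH:3](/[N:6]=C\[C:8](O)=[O:1])[CH3:5]>>C[CH:3]=[CH2:5].O[C:8]1([OH:1])C=[N:6]1`

On the product side stand propene and a three-membered ring of two carbons and one nitrogen with two hydroxyl groups on one ring carbon. C8-N6 and O1-H5 form; C5-H5 and C3-N6 break. The reacting atoms make a ring of six atoms at the transition state, and at the product end of the path the product molecules lie side by side in one complex.

The IAO charges on the named atoms, at B3LYP-D3(BJ)/def2-SVP, in e, each at the reactant end of the path, at the transition state and at the product end: C8 0.48, 0.45, 0.46; O1 -0.44, -0.44, -0.53; H5 0.14, 0.28, 0.34; C5 -0.39, -0.43, -0.32; C3 0.01, 0.02, -0.10; N6 -0.21, -0.38, -0.28.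

N6 is the imine nitrogen, placed between the isopropyl carbon and the imine carbon; among the named atoms N6 has become more negative by 0.17 e on the way to the transition state, more than any other.

H5 is a hydrogen of one methyl group of the isopropyl unit, and it ends on the carbonyl oxygen of the acid; on the way to the transition state H5 has become more positive by 0.14 e: the largest such shift among the named atoms.

Bond by bond, the Wiberg order (IAO basis, at B3LYP-D3(BJ)/def2-SVP) at the reactant end of the path, the transition state, the product end: C8-N6 0.06, 0.34, 0.90; O1-H5 0.01, 0.49, 0.80; C5-H5 0.95, 0.35, 0.03; C3-N6 0.99, 0.24, 0.00; C8-O1 1.76, 1.35, 1.01; C3-C5 1.00, 1.51, 1.93.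

C3-N6 ties the isopropyl carbon to the imine nitrogen, and C8-N6 closes the small ring at the carboxyl carbon; of the bonds that form or break, C3-N6, which breaks, has come furthest at the transition state, 76% of its change in bond order, and C8-N6, which forms, least, 34%.

The synchronicity at the transition state is 0.86: it is counted only over the bonds that form or break (C8-N6, O1-H5, C5-H5 and C3-N6), not over those that only change their order, and 1 would mean that all of them have gone through the same share of their change in bond order.

Reactant end of the path, transition state, product end: in that order, the sum of the Wiberg orders of the changing bonds that end at one atom: N6 (C8-N6 and C3-N6): 1.05, 0.58, 0.90, the transition state's the lowest of the three; H5 (O1-H5 and C5-H5): 0.96, 0.84, 0.83, the transition state's neither the lowest nor the highest of the three by as much as 0.10.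

For the passage of H5 from the methyl carbon to the carbonyl oxygen and the release of propene, the calculation finds a barrier of 89.0 kcal/mol in electronic energy above the minimum at the reactant end of the path at ωB97M-V/def2-TZVP//B3LYP-D3(BJ)/def2-SVP in the gas phase.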